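`Brc1ccc([C@@H:2]([CH:4]=[CH2:9])[S:7][C:3]#[N:1])cc1`

Six atoms make up the ring in which the bonds change: N1, C3, S7, C2, C4 and C9, then back to N1, as in `Brc1ccc([C@@H:2]([CH:4]=[CH2:9])[S:7][C:3]#[N:1])cc1>>Brc1ccc(/[CH:2]=[CH:4]/[CH2:9][N:1]=[C:3]=[S:7])cc1`. On the reactant side, C2 is a stereocentre, and it carries one hydrogen, a para-bromophenyl ring, the sulfur S7 and a vinyl group. C4 is the inner carbon of that vinyl group, and C9 is its terminal methylene end. S7 holds the thiocyanate carbon C3, and C3 is triple-bonded to the terminal nitrogen N1. At the two ends of this chain, N1-C9 forms, a new bond from the nitrogen to the methylene carbon, and S7-C2 breaks, which takes the sulfur off the stereocentre. In the carbon part of the ring, C2-C4 rises to a double bond and C4-C9 drops to a single bond. In the part with the heteroatoms, C3-S7 rises to a double bond and N1-C3 drops from a triple to a double bond. The product has a new isothiocyanate group, with N1 on the methylene carbon C9, and C2 is a stereocentre no longer: it bears the aryl ring and one hydrogen in a trans double bond to C4.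

This reaction's class has a card (a summary in numbers, counted over reactions of one class), which rests on 35 reactions of our own computing; each is, as drawn, a [3,3]-sigmatropic rearrangement of an allylic cyanate or thiocyanate to an isocyanate or isothiocyanate; all of them start from an allyl thiocyanate; the card takes, of each reaction, the path that forms the new stereogenic double bond in the (E) form. Energies are electronic energies at ωB97M-V/def2-TZVP//B3LYP-D3(BJ)/def2-SVP in the gas phase; a barrier counts from the minimum at the reactant end of the path. With 22.8 kcal/mol as their median, eight of ten of the card's barriers fall between 22.5 kcal/mol and 25.4 kcal/mol. Tried on its own members, each left out in turn, the median of the others misses the calculated barrier by 1.0 kcal/mol on the mean; 74% of these estimates lie within two kcal/mol. The card's estimate for this reaction, made without it, comes to 22.8 kcal/mol. The barrier that the calculation finds for this reaction is 22.5 kcal/mol. This barrier lies at the lower edge of the span in which eight of ten of the card's barriers lie, within 0.1 kcal/mol of that end. Estimate and calculation lie 0.3 kcal/mol apart, the estimate too high; on the mean the card errs by 1.0 kcal/mol, so this miss is the smaller. At the saddle point, for N1-C9 eight of ten of the card's reactions have 2.16 Å to 2.25 Å, the card estimates 2.24 Å, and the calculation gives 2.25 Å; for S7-C2 eight of ten of the card's reactions have 2.60 Å to 2.69 Å, the card estimates 2.65 Å, and the calculation gives 2.68 Å.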